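Let us read the drawing before anything else. The reactant is `C[C:3](=O)[NH:2][C:7](CO)=[CH2:1]`. N2 sits between two carbons: the carbonyl carbon C3, which carries a methyl group and the oxygen, and C7, which carries a hydroxymethyl group and is doubly bonded to the terminal methylene C1. N2 also bears one hydrogen. The product is `[H]/[N:2]=[C:7](/CO)[CH2:1][C:3](C)=O`. There the acetyl group hangs on C1, and C7 is drawn with a double bond to N2.

What has to change, then? C1-C3 forms. C3-N2 breaks. C7-N2 rises to a double bond, and C1-C7 drops to a single bond. The four reacting atoms, C1, C7, N2 and C3, make a ring of four at the transition state, with C3 between the nitrogen and the methylene carbon.

What would one say from the structures alone? The forecaster reasoned that a ring this small couples the new bond and the breaking bond tightly. It reasoned that the amide's delocalisation would have to be given up as C3 pulls off N2, and it therefore expected a high barrier. The forecaster thought the carbonyl oxygen should help by taking up charge as C1 attacks. The hydroxymethyl group was thought to be a spectator. The forecaster pictured N2 as a reasonable leaving partner, since it could turn into the imine. For the geometry, the forecaster argued that the alkene terminus would build its bond order to C3 late, so that the new bond should still be long. It expected the bond from C3 to nitrogen to be stretched a good share toward no bond, and so to be further along than the forming one.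

Now the saddle point itself. How long are the two bonds there? The calculation gives lengths of 2.18 Å for C1-C3 and 2.08 Å for C3-N2 at the transition state. On the forming bond: the forecast of 2.10 Å for C1-C3 is 0.08 Å shorter than the calculated value and counts as a hit. On the breaking bond: the forecast of 1.95 Å for C3-N2 is 0.13 Å shorter than the calculated value and counts as a hit.

Lengths alone do not tell us how far each bond has come, and for that we want bond orders. A word on definitions: charges are IAO charges and bond orders are Wiberg bond orders in the IAO basis, at B3LYP-D3(BJ)/def2-SVP on the data set's geometries. The calculation gives a C1-C3 bond order of 0.34 at the transition state and a C3-N2 bond order of 0.35. On how far each has come: C1-C3 stands at 35% of its change in bond order, and C3-N2 stands at 67% of its change in bond order. On the two changing bonds: the blind forecast that C3-N2 would be further along than C1-C3 at the transition state holds: C3-N2 is further along than C1-C3 at the transition state. For the backbone of the ring we find a C7-N2 bond order of 1.32 at the transition state and a C1-C7 bond order of 1.34. Where does the charge sit on the three atoms that trade the acetyl group? The calculation puts 0.45 e on C3, -0.55 e on N2 and -0.43 e on C1. Which side does the saddle point look like? On the average: the two forming and breaking bonds have made 51% of their change in bond order on average, and this is a central transition state.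

Only now do we ask about energy, and we fix the convention: barriers are counted from the reactant as the data set optimised it on its own; unless something else is named they are given in electronic energy, in the gas phase, at B3LYP-D3/TZVP. The RGD1 data set reports no path followed from this saddle point at a DFT level; it assigned the saddle point to this reaction with a trained classifier; the energies, at B3LYP-D3/TZVP, are the set's own, and the bond orders and charges are ours, at B3LYP-D3(BJ)/def2-SVP on the set's geometries. How high is the climb? The calculation gives a barrier in electronic energy at B3LYP-D3/TZVP in the gas phase (above the reactant as the data set optimised it on its own) that comes to 78.9 kcal/mol. On the barrier: the blind forecast of 42.0 kcal/mol for the barrier in electronic energy at B3LYP-D3/TZVP in the gas phase (above the reactant as the data set optimised it on its own) lies 36.9 kcal/mol under the calculated value. How do the two sides compare? The calculation gives a reaction energy of 10.0 kcal/mol in electronic energy at B3LYP-D3/TZVP in the gas phase (between the molecules of the two sides, each as the data set optimised it on its own). For the way back it gives a reverse barrier in electronic energy at B3LYP-D3/TZVP in the gas phase (above the product as the data set optimised it on its own) that comes to 68.9 kcal/mol.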